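`C[C:7]1(Oc2ccccc2)[CH2:2][C:9](=O)[CH2:6]1>>C[C:7](Oc1ccccc1)=[CH2:6].O=[C:9]=[CH2:2]`

`C[Si](C)(C)[C:7]1(C)[CH2:2][C:9](=O)[CH2:6]1>>C[Si](C)(C)[C:7](C)=[CH2:6].O=[C:9]=[CH2:2]`

The pair shown is made of two reactions of a single class: each time, from left to right as drawn, a [2+2] cycloreversion of a cyclobutanone to a ketene and an alkene.

The single change between the two structures is the group on C7: the phenoxy member carries a phenoxy group there, bound through its oxygen, and the trimethylsilyl member carries a trimethylsilyl group, bound through its silicon. On the left-hand side of each reaction stands one molecule, a four-membered ring of C7, C2, C9 and C6, with the carbonyl oxygen on C9 and a methyl group also on C7. On the right-hand side stand two molecules: ketene, the same in both members, and an alkene that carries the varied group. Two ring bonds are gone on the right-hand side, C2-C7 and C6-C9, and the ring is open. The bond C2-C9 rises to a double bond, which gives the ketene. The bond C7-C6 rises to a double bond, which gives the alkene, with C6 as its methylene end. The varied group sits directly on C7, an atom whose bonds change, on both sides: on a ring carbon on the left-hand side, on a doubly bonded alkene carbon on the right-hand side.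

Structures are not part of the comparison: reactants and products are those of B3LYP-D3(BJ)/def2-SVP, and so are the harmonic frequencies; lower means further towards the negative; at 1.0 kcal/mol or less apart, two reaction energies are too close to call; only the kind of energy changes; level and medium stay B3LYP-D3(BJ)/def2-SVP and the gas phase; one definition serves both members: right-hand side less left-hand side, taken between the separate, relaxed molecules of the two sides; in the free energies the temperature is 298.15 K and each molecule is an ideal gas at 1 atm; two product molecules have more free motion than the one reactant had, and only the free energy counts that gain of entropy.

For the reaction energy in electronic energy the calculation returns 24.0 kcal/mol for the phenoxy member and 25.6 kcal/mol for the trimethylsilyl member; the difference comes to 1.6 kcal/mol, and the lower value belongs to the phenoxy member.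

In free energy, 6.6 kcal/mol is computed as the reaction energy of the phenoxy member, 8.7 kcal/mol as that of the trimethylsilyl member; the two differ by 2.1 kcal/mol, with the phenoxy member the lower.

Run the trimethylsilyl member's reaction forwards and the phenoxy member's backwards, on paper: the energy of that exchange is the trimethylsilyl member's reaction energy less the phenoxy member's.

The phenoxy member's reaction energy shifts by -17.4 kcal/mol between electronic energy and free energy; the trimethylsilyl member's shifts by -16.9 kcal/mol; that takes the difference from +1.6 kcal/mol to +2.1 kcal/mol: a change of 0.5 kcal/mol.

The count for this class covers 49 pairs built from 48 reactions: 0.4 kcal/mol is the median size of a difference's change, 16.2 kcal/mol that of a reaction energy's shift; in eight pairs out of ten the change is 0.7 kcal/mol or less; of 38 pairs with a lower member in electronic energy, that member is still the lower in free energy in 38, the other one in none, and the call is too close in none; the pairs counted for the class include this pair.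

In the case of one more pair from this class, the difference in electronic energy is kept as the estimate in free energy, with 0.7 kcal/mol either way covering eight cases out of ten; the ranking is kept in 38 of 38 ranked pairs; a difference changes by 0.4 kcal/mol in the median, a reaction energy on its own shifts by 16.2 kcal/mol: at least twice as much; agreement between the two settings is counted; the accuracy of the harmonic treatment is a separate matter.

This pair's own difference changes by 0.5 kcal/mol between the two settings, within the rule's 0.7 kcal/mol; the phenoxy member stays the lower member, in electronic energy and in free energy.

How often such an estimate holds was counted on some computed cases of the class; for further cases it may hold less often.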